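`O=[N+]([O-])[C:6]#[C:1][CH2:9][O:8][CH:4]=[CH2:7]`

The nitro group sits on C6 in the reaction `O=[N+]([O-])[C:6]#[C:1][CH2:9][O:8][CH:4]=[CH2:7]>>O=[N+]([O-])[C:6]([CH2:7][CH:4]=[O:8])=[C:1]=[CH2:9]`. C6 is one end of a carbon-carbon triple bond. The other end, C1, carries the methylene carbon C9, and C9 carries the ether oxygen O8. O8 also carries a vinyl group, in which C4 bears one hydrogen and C7 is the terminal methylene carbon. Neither drawn molecule holds a ring.

The step drawn here, read from left to right, is a propargyl Claisen-type [3,3]-sigmatropic rearrangement to an allene.

Which bonds are made and lost between these atoms? The terminal carbon of the vinyl group joins the nitro-bearing carbon: C7-C6 forms. The ether oxygen parts from the methylene carbon that held it: O8-C9 breaks. One bond forms and one breaks.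

What becomes of the bonds between those two? C4-O8, a single bond in the reactant, rises to a double bond. C7-C4 drops to a single bond. C9-C1 rises to a double bond. C1-C6, a triple bond in the reactant, drops to a double bond.

Which atoms take part at the saddle point? There the reacting atoms form a ring of six atoms: C6, C1, C9, O8, C4 and C7.

What is new in the product `[CH2:9]=[C:1]=[C:6]([CH2:7][CH:4]=[O:8])[N+](=O)[O-]`? An aldehyde group ends the chain at C4, with O8 as its oxygen, and C7 stands as a methylene link between that aldehyde carbon and C6. C6, C1 and C9 make up the allene, with C9 as its terminal methylene and the nitro group still on C6. Every hydrogen stays on its own carbon.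

The geometries come from B3LYP-D3(BJ)/def2-SVP; the barriers, electronic energies in the gas phase, count from the reactant at its lowest located minimum. From B3LYP/def2-SVP to B3LYP-D3(BJ)/def2-SVP this step's barrier goes from 23.0 kcal/mol to 20.7 kcal/mol: by -2.3 kcal/mol. Among the 112 steps of its class computed alike the median move is -2.3 kcal/mol; between -3.9 kcal/mol and -1.1 kcal/mol lie eight of ten: this step lies inside that span. Add the class's median to a barrier at B3LYP/def2-SVP: in eight of ten or more of these steps the sum lay within 1.6 kcal/mol of the barrier at B3LYP-D3(BJ)/def2-SVP; on a next step of the class allow for as much. On this step itself 23.0 kcal/mol with the median added gives 20.7 kcal/mol, 0.0 kcal/mol from the 20.7 kcal/mol at B3LYP-D3(BJ)/def2-SVP: within that allowance; with nothing added the two barriers lie 2.3 kcal/mol apart; this step is one of the 112 steps counted.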